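The cyclopropyl member: `C[C:5]#[N+:9][S-:7].C[C:6](C)=[CH:3]C1CC1>>C[C:5]1=[N:9][S:7][C@@H:3](C2CC2)[C:6]1(C)C`

The cyanomethyl member: `C[C:5]#[N+:9][S-:7].C[C:6](C)=[CH:3]CC#N>>C[C:5]1=[N:9][S:7][C@H:3](CC#N)[C:6]1(C)C`

As drawn, from left to right, either reaction is a 1,3-dipolar cycloaddition of a nitrile sulfide to an alkene.

Same in both: the dipole partner, a nitrile sulfide with its atoms in a row, S7, N9, C5, and a methyl group on C5. As drawn, N9 has the formal positive charge and S7 the formal negative one. The other partner is an alkene with its double bond at C6-C3. C6 carries two methyl groups; C3 carries one hydrogen and one further group. Two bonds form: C5-C6 and S7-C3. The carbon end of the dipole goes to the dimethyl carbon, its sulfur end to the carbon with the hydrogen. Nothing is drawn as breaking outright. C6-C3 drops to a single bond, and C5-N9 is drawn triple on the left and double on the right.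

The one change is the further group on C3. In the cyclopropyl member it is a cyclopropyl ring, joined through one ring carbon. In the cyanomethyl member it is a methylene carrying a cyano group. Either way the group sits directly on C3, an atom that gains a bond.

Each product is a five-membered ring of three carbons, one nitrogen and one sulfur, with no formal charges. C5 keeps its methyl group, C6 its two, and C3 the changed group, now at a stereocentre.

For either member a barrier is the height above the separated molecules; each structure is the one optimised in the gas phase, and the solvent model is laid on it by a single point; all barriers here are electronic energies from one level, B3LYP-D3(BJ)/def2-SVP; at 1.0 kcal/mol or less a gap counts as too close to call.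

In the gas phase the barrier is 8.8 kcal/mol for the cyclopropyl member and 7.2 kcal/mol for the cyanomethyl member: the cyanomethyl member has the lower one, by 1.6 kcal/mol.

The cyclopropyl member comes to a barrier of 12.1 kcal/mol in a conductor-like polarizable continuum model of acetonitrile, the cyanomethyl member to one of 11.6 kcal/mol; the gap, 0.5 kcal/mol, is too close to call.

With the change of medium the cyclopropyl member's barrier moves by +3.3 kcal/mol and the cyanomethyl member's by +4.4 kcal/mol; taken as the cyanomethyl member's barrier less the cyclopropyl member's, the gap is -1.6 kcal/mol in the gas phase and -0.5 kcal/mol in the conductor-like model of acetonitrile, a move of 1.1 kcal/mol.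

Taking the counted pairs of the class together, 522 pairs of 364 reactions, a barrier's move has a median size of 2.9 kcal/mol, a gap's move one of 0.6 kcal/mol, and eight of ten gaps move by no more than 1.2 kcal/mol; 284 of the pairs have a gap that is called in the gas phase: in the conductor-like model of acetonitrile the order is kept in 235 of these, turned round in 1 and too close to call in 48; this pair is among those counted.

If a further pair of this class is in question, the estimate of the gap in the conductor-like model of acetonitrile is the gap in the gas phase, to within 1.2 kcal/mol in eight cases of ten; the barriers themselves move at least twice as far: 2.9 kcal/mol in the median against 0.6 kcal/mol; these numbers are on the change of medium alone, not on how true the continuum model is.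

The gap of this pair moves by 1.1 kcal/mol, which lies within the 1.2 kcal/mol of eight in ten; the cyanomethyl member has the lower barrier in the gas phase; in the conductor-like model of acetonitrile the two are too close to call.

How often such an estimate holds was counted on some computed cases of the class; for further cases it may hold less often.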